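I start from the drawing: `C1CC(S[C:9]([O:8][CH2:4][CH:2]=[CH2:6])=[S:3])C1>>C1CC(S[C:9](=[O:8])[S:3][CH2:6][CH:2]=[CH2:4])C1`. C9 carries three heteroatoms: O8, a doubly bound S3, and a second sulfur. That second sulfur holds a four-membered carbon ring and carries no label. O8 holds the allyl chain, which runs through C4 and C2 to the terminal alkene carbon C6. S3 and C6 are the two ends of the chain of atoms that has to close.

As drawn, from left to right, this step is a [3,3] rearrangement of an O-allylic thiono compound to the S-allylic thiolo compound, drawn as one step.

I list the changes. S3-C6 forms. O8-C4 breaks. C9-O8 rises to a double bond, and C4-C2 rises to a double bond. S3-C9 drops to a single bond, and C2-C6 drops to a single bond. So the allyl chain ends up on S3, attached through C6, and C4 becomes the alkene end.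

Now the saddle point. The reacting atoms form a ring of six atoms, a chair. How stretched are the two bonds? For scale I take an O8-C4 distance of 1.44 Å at the reactant end of the path and an S3-C6 distance of 1.85 Å at the product end of the path. The optimised structure has lengths of 2.61 Å for S3-C6 and 1.92 Å for O8-C4 at the transition state.

How far has each bond come? The bond orders are of Wiberg's kind, in the IAO basis and the charges are IAO charges, at B3LYP-D3(BJ)/def2-SVP. Here S3-C6 has covered 30% of the way to its product bond order at the transition state, and O8-C4 has covered 55% of the way to its product bond order. Which of the two has come further? At the transition state, O8-C4 is further along than S3-C6. I check the mean: on average the two forming and breaking bonds stand at 42% of their change in bond order at the transition state. Where on the path does that put the saddle point? The transition state is central, and the path has a single stage.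

What happens to the charge on O8, the atom parting from C4? I compare a charge of -0.29 e on O8 at the reactant end of the path with a charge of -0.39 e on O8 at the transition state. And on C6, the atom meeting S3? I compare a charge of -0.27 e on C6 at the reactant end of the path with a charge of -0.19 e on C6 at the transition state.

Now the height. Unless something else is named, an energy here is an electronic energy at ωB97M-V/def2-TZVP on geometries from B3LYP-D3(BJ)/def2-SVP in the gas phase and a barrier is counted from the reactant at its lowest located minimum. The climb comes out as a 29.2 kcal/mol barrier above the reactant at its lowest located minimum, in electronic energy at ωB97M-V/def2-TZVP//B3LYP-D3(BJ)/def2-SVP in the gas phase.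

Where does the step end? I land on a reaction energy of -15.5 kcal/mol between the reactant and the product, each at its lowest located minimum, in electronic energy at ωB97M-V/def2-TZVP//B3LYP-D3(BJ)/def2-SVP in the gas phase.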